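In `C1C[C:8](=[CH2:4])[C:2]1=[CH2:5].COC(=O)[C:6]#[C:3]C(F)(F)F>>COC(=O)[C:6]1=[C:3](C(F)(F)F)[CH2:4][C:8]2=[C:2](CC2)[CH2:5]1`, the alkyne carbon C6 bears an ester group and the alkyne carbon C3 bears a trifluoromethyl group. The other molecule offers the methylene ends C4 and C5, which are double-bonded to C8 and C2. C8 and C2 are neighbours in a four-membered ring. Reading the two sides against each other, C5-C6 and C4-C3 are new bonds, and a six-membered ring closes through C6, C3, C4, C8, C2 and C5. C2-C8 rises to a double bond, while C5-C2 and C8-C4 drop to single bonds. The triple bond C6-C3 is drawn as a double bond in the product.

As drawn, from left to right, this step is a Diels-Alder reaction with an alkyne as the dienophile.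

Turning an acyl group about its bond to the alkyne carbon can give more than one saddle point, and only one of them is given here, so its barrier is not shown to be the lowest; in a check of twelve reactions of ester and ketone alkynes (b3lyp-d3bj with def2-svp, three starts each, one group turned) two or three were found, the next about as high as the lowest on ten.

From these structures the forecaster reasoned that the ester and trifluoromethyl groups would leave a small frontier orbital gap between the two molecules. The forecaster assumed that the ring would spare any conformational penalty. It thought that a triple bond would be stiffer to bend than a double bond. The forecaster concluded that activation and preorganisation would offset this stiffness. For the overall energy change, the step should be exothermic. The forecaster argued that a pi bond of a triple bond would be weak. It reasoned that replacing two exocyclic double bonds by one endocyclic double bond would release further energy.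

How high the saddle point stands remains to be settled. Energies are given in electronic energy at ωB97M-V/def2-TZVP//B3LYP-D3(BJ)/def2-SVP in the gas phase and a barrier is counted from the separated molecules, unless something else is named. On that footing the calculation gives a barrier that comes to 12.1 kcal/mol in electronic energy above the separated molecules at ωB97M-V/def2-TZVP//B3LYP-D3(BJ)/def2-SVP in the gas phase. Concerning the height of this saddle point, the blind forecast of 17.0 kcal/mol for the barrier in electronic energy above the separated molecules at ωB97M-V/def2-TZVP//B3LYP-D3(BJ)/def2-SVP in the gas phase turned out 4.9 kcal/mol too high.

A second starting point lies on the path itself: the complex that the two molecules form at the reactant end. The saddle point then carries a barrier that comes to 18.6 kcal/mol in electronic energy above the complex of the two partners at ωB97M-V/def2-TZVP//B3LYP-D3(BJ)/def2-SVP in the gas phase. Two zeros now stand side by side for one saddle point. Counted from the complex of the two partners the barrier in electronic energy at B3LYP-D3(BJ)/def2-SVP in the gas phase is 9.4 kcal/mol higher than counted from the separated molecules. The depth of the complex is no sharp number here: in a double-zeta basis close partners borrow each other's basis functions, and that lowers both the complex and the transition state by a few kcal/mol against the separated molecules.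

The next thing to vary is the method of the energy evaluation, with the geometries kept. Across these methods, on the geometries optimised at B3LYP-D3(BJ)/def2-SVP, the saddle point's and those of the minima on both sides, the barrier in electronic energy above the separated molecules in the gas phase comes to 5.6 kcal/mol at B3LYP-D3(BJ)/def2-SVP, 14.5 kcal/mol at B3LYP/6-31G(d), 4.4 kcal/mol at PBE0-D3(BJ)/def2-SVP and 12.1 kcal/mol at ωB97M-V/def2-TZVP. Two of these values can also be read against the level of the geometries themselves. From B3LYP-D3(BJ)/def2-SVP to B3LYP/6-31G(d)//B3LYP-D3(BJ)/def2-SVP the barrier, counted from the separated molecules, rises by 8.9 kcal/mol; both barriers are in electronic energy in the gas phase. In the other direction, from B3LYP-D3(BJ)/def2-SVP to PBE0-D3(BJ)/def2-SVP//B3LYP-D3(BJ)/def2-SVP the barrier, counted from the separated molecules, falls by 1.2 kcal/mol; both barriers are in electronic energy in the gas phase.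

The medium is the last thing varied. For acetonitrile, going from the gas phase to a conductor-like polarizable continuum model of acetonitrile at B3LYP-D3(BJ)/def2-SVP, in electronic energy, moves the barrier, counted from the separated molecules, by 0.5 kcal/mol: the two values count as about the same. The second description of that medium gives a parallel statement: going from the gas phase to the SMD (solvation model based on density) continuum model of acetonitrile at B3LYP-D3(BJ)/def2-SVP, in electronic energy, moves the barrier, counted from the separated molecules, by 0.8 kcal/mol: the two values count as about the same. For toluene, going from the gas phase to a conductor-like polarizable continuum model of toluene at B3LYP-D3(BJ)/def2-SVP, in electronic energy, moves the barrier, counted from the separated molecules, by 0.3 kcal/mol: the two values count as about the same. Its second description reads alike: going from the gas phase to the SMD (solvation model based on density) continuum model of toluene at B3LYP-D3(BJ)/def2-SVP, in electronic energy, moves the barrier, counted from the separated molecules, by 0.3 kcal/mol: the two values count as about the same.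

The path leads on to the product. The step has a reaction energy of -64.1 kcal/mol in electronic energy between the minima at the two ends of the path at ωB97M-V/def2-TZVP//B3LYP-D3(BJ)/def2-SVP in the gas phase. The optimisation level gives a reaction energy of -61.6 kcal/mol in electronic energy between the minima at the two ends of the path at B3LYP-D3(BJ)/def2-SVP in the gas phase. The separated species show a reaction energy of -70.6 kcal/mol in electronic energy between the separate, relaxed molecules of the two sides at ωB97M-V/def2-TZVP//B3LYP-D3(BJ)/def2-SVP in the gas phase. The blind forecast of -45.0 kcal/mol for the reaction energy in electronic energy between the separate, relaxed molecules of the two sides at ωB97M-V/def2-TZVP//B3LYP-D3(BJ)/def2-SVP in the gas phase turned out 25.6 kcal/mol too high.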